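Which bonds have to be made and broken in `CC(C)/[N:6]=[CH:5]/[CH:2]=[CH:9]\[O:7][SiH:3](C)C>>CC(C)[N:6](/[CH:5]=[CH:2]\[CH:9]=[O:7])[SiH:3](C)C`? N6-Si3 has to form and O7-Si3 has to break.

As drawn, from left to right, this step is a 1,5-shift of a silyl group from oxygen to nitrogen.

What sits at the reacting atoms of the reactant? It is an open chain of five atoms: N6, C5, C2, C9 and O7. N6 is an imine nitrogen, double-bonded to C5 and bearing an isopropyl group. O7 is the oxygen of a silyl enol ether, bonded to C9 and to Si3. Si3 bears one hydrogen and two methyl groups. C5, C2 and C9 each bear one hydrogen, and the double bond between C2 and C9 is drawn cis, with C5 and O7 on the same side.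

What happens along the chain between its two ends? N6-C5 drops to a single bond, C5-C2 rises to a double bond, C2-C9 drops to a single bond, and C9-O7 rises to a double bond.

What is new in the product? N6 now bears Si3 beside the isopropyl group and C5, as the nitrogen of an enamine. O7 is the oxygen of an aldehyde at C9. The new double bond between C5 and C2 is drawn cis, with N6 and C9 on the same side.

Geometries from B3LYP-D3(BJ)/def2-SVP; on them electronic energies in the gas phase, barriers from the reactant at its lowest located minimum.

From M06-2X/def2-TZVP to ωB97M-V/def2-TZVP this step's barrier goes from 6.7 kcal/mol to 5.6 kcal/mol: by -1.1 kcal/mol. The 64 steps of its class computed alike show -1.2 kcal/mol in the median for that change, eight of ten between -1.8 kcal/mol and -0.7 kcal/mol: this step lies inside that span.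

To estimate the barrier at ωB97M-V/def2-TZVP of a next step computed alike, take its barrier at M06-2X/def2-TZVP, add the median of the class and keep 0.6 kcal/mol as allowance; eight of ten or more of the counted steps lay inside. This step's own barriers, 6.7 kcal/mol at M06-2X/def2-TZVP and 5.6 kcal/mol at ωB97M-V/def2-TZVP, differ by 1.1 kcal/mol; the sum with the median, 5.5 kcal/mol, is 0.1 kcal/mol off, within the allowance. This step is itself among the 64 steps counted.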